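`CC(C)/[CH:3]=[S+:5]/[O-:8].CC/[CH:1]=[CH:4]/C>>CC[C@@H:1]1[C@@H:3](C(C)C)[S:5][O:8][C@H:4]1C`

`CC(C)/[CH:3]=[S+:5]/[O-:8].C/[CH:4]=[CH:1]/OC(F)(F)F>>CC(C)[C@@H:3]1[S:5][O:8][C@H:4](C)[C@H:1]1OC(F)(F)F`

The two reactions shown share their class: either one, taken from left to right as drawn, is a 1,3-dipolar cycloaddition of a sulfine (a thiocarbonyl oxide) to an alkene.

What stays the same in the ethyl member and the trifluoromethoxy member is the sulfine on the left-hand side, with its isopropyl group on C3, its sulfur S5 and its oxygen O8, and the methyl group on the alkene carbon C4. Beside the sulfine stands the alkene, whose double bond joins C1 and C4. Each reaction has two separate molecules on the left-hand side and one on the right-hand side. That one molecule holds a five-membered ring. The ring runs C1, C3, S5, O8, C4 and back to C1. The right-hand side has two bonds that the left-hand side lacks: C3-C1 and O8-C4 form. The double bonds C3-S5 and C1-C4 each drop to a single bond. The formal plus charge on S5 and the formal minus charge on O8 are absent on the right-hand side. One group is changed: C1 carries an ethyl group in the ethyl member and a trifluoromethoxy group in the trifluoromethoxy member. On the left-hand side that group sits on C1 as an alkene carbon, an atom whose bonds change; on the right-hand side it sits on the same atom, now a ring carbon bonded to C3 and C4.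

Only the kind of energy changes; level and medium stay B3LYP-D3(BJ)/def2-SVP and the gas phase; reaction energies are ranked with their signs, the more negative being the lower, and not ranked at 1.0 kcal/mol or less apart; right-hand side less left-hand side, taken between the separate, relaxed molecules of the two sides: that is either member's reaction energy; structures are not part of the comparison: reactants and products are those of B3LYP-D3(BJ)/def2-SVP, and so are the harmonic frequencies; each free energy is that of ideal gases at 1 atm and 298.15 K; two molecules end as one in both reactions: translation and rotation are given up for vibration, a loss of entropy that the free energy counts and the electronic energy does not.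

In electronic energy the reaction energy of the ethyl member is -44.0 kcal/mol and that of the trifluoromethoxy member -47.6 kcal/mol, so that the trifluoromethoxy member lies 3.6 kcal/mol lower.

In free energy the ethyl member shows a reaction energy of -25.9 kcal/mol, the trifluoromethoxy member one of -28.5 kcal/mol; the two differ by 2.6 kcal/mol, with the trifluoromethoxy member the lower.

Run the trifluoromethoxy member's reaction forwards and the ethyl member's backwards, on paper: the energy of that exchange is the trifluoromethoxy member's reaction energy less the ethyl member's.

As the kind of energy changes, the ethyl member's reaction energy shifts by +18.1 kcal/mol, the trifluoromethoxy member's by +19.1 kcal/mol; the difference between the two changes by 1.0 kcal/mol, from -3.6 kcal/mol to -2.6 kcal/mol.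

The count for this class covers 480 pairs built from 376 reactions: the median shift of a reaction energy is 18.6 kcal/mol in size, the median change of a difference 0.5 kcal/mol; eight in ten differences change by 1.0 kcal/mol or less; 374 pairs can be ranked in electronic energy, and in free energy the ranking is unchanged in 337, reversed in none and lost, as too close, in 37; this pair was itself counted.

If the pair is a new one of this class, the difference in free energy can be put equal to the one in electronic energy, a rule that is off by 1.0 kcal/mol or less eight times out of ten; the ranking is kept in 337 of 374 ranked pairs; the 0.5 kcal/mol of a difference compares with 18.6 kcal/mol for a reaction energy on its own: at least double; what is measured is the change of the kind of energy, not the error of the harmonic treatment.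

This pair: a change of 1.0 kcal/mol in the difference, within the 1.0 kcal/mol that covers eight pairs in ten; and the trifluoromethoxy member keeps the lower reaction energy from electronic energy to free energy.

How often such an estimate holds was counted on some computed cases of the class; for further cases it may hold less often.

A basis as small as def2-SVP describes oxidised sulfur poorly. With the geometries unchanged, a better level, ωB97M-V/def2-TZVP, gives electronic reaction energies of -36.3 kcal/mol for the ethyl member and -39.1 kcal/mol for the trifluoromethoxy member.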